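Student: In `[H]/[N:5]=[NH+:3]\[C-:8](C)O.C[CH3:9]>>C[C:8](O)([NH:3][NH2:5])[CH2:9]C`, which bonds have to be made and broken, and what barrier comes with them?

Tutor: What changes in this step is this: a carbon-carbon bond forms, a hydrogen-nitrogen bond forms, a carbon-hydrogen bond breaks and a nitrogen-nitrogen double bond becomes a single bond; the class of this step holds steps that start from two molecules, taken from a public data set and computed anew, that share one pattern of such changes with it. The sorting looks at the changing bonds and at which of them share an atom, at nothing beyond in the molecules; the members hold up to 9 non-hydrogen atoms.

Begin with the labels: C8-C9 and N5-H9 are the two new bonds, and C9-H9 is the one that breaks. Now look at what each molecule brings. The molecule `C[CH3:9]` is ethane, two carbons joined by one bond. C9 is one of these carbons; it carries H9 and two further hydrogens, and its neighbour is a methyl group. The molecule `[H]/[N:5]=[NH+:3]\[C-:8](C)O` is an open chain of five non-hydrogen atoms, neutral overall, with formal charges of opposite sign on neighbouring atoms: plus on N3, minus on C8. C8 has no hydrogen; it bears a methyl group, a hydroxyl group and N3. N3 carries one hydrogen and is double-bonded to N5, and N5, at the end of the chain, carries one hydrogen as well. C8 and N5 are separated by N3, so the two atoms that receive something from ethane are not neighbours. H9 passes from C9 to N5, and C9 attaches to C8 with its methyl group. In the product, `C[CH2:9][C:8](C)(O)[NH:3][NH2:5]`, the formal charges are gone, C8 bears an ethyl group through the new bond to C9, and N5 bears the former H9 beside its own hydrogen.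

One level throughout, B3LYP-D3(BJ)/def2-SVP, geometries and harmonic frequencies included; 298.15 K, ideal gases at 1 atm each; in this class two molecules meet at the saddle point; each barrier is taken from the separated molecules. The Gibbs free energy of activation is the electronic barrier plus the changes in zero-point energy and thermal enthalpy, plus the entropy term, which is minus the temperature times the change in entropy. This step's barrier: 31.1 kcal/mol in electronic energy, 40.4 kcal/mol in free energy; the correction is +9.3 kcal/mol. At the saddle point the two partners travel and tumble as one body; the free motion that is lost shows in the entropy term, +11.2 kcal/mol by itself. Four in five of 36 counted steps of the class show a correction from +8.4 kcal/mol to +10.7 kcal/mol, median +9.2 kcal/mol; this step's correction lies inside that range. The rule to carry over: electronic barrier plus 9.2 kcal/mol gives the barrier in free energy, within 1.5 kcal/mol for at least four in five counted steps. On this step the rule predicts 40.3 kcal/mol, the calculation finds 40.4 kcal/mol, 0.1 kcal/mol away, inside the margin.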